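In `CC1(C)C[CH:7]=[N+:2]([O-:9])[C:8]1=O>>CC1(C)C[CH:7]=[N:2][O:9][C:8]1=O`, C8-O9 has to be made and C8-N2 has to be broken: what barrier does this step have in two kinds of calculation, where does it stand in its class, and what is to be allowed for on a next step? A carbon-oxygen bond forms and a carbon-nitrogen bond breaks: this pattern the step shares with the other members of its class, steps that start from one molecule, all from a public data set, all recomputed alike. The class takes in which changing bonds share an atom and leaves out all else in a structure; in size the members go up to 10 non-hydrogen atoms. The reactant is a cyclic nitrone with a five-membered ring. That ring runs through N2, C7, a methylene carbon, a quaternary carbon carrying two methyl groups, and C8. N2 carries the formal positive charge and is double-bonded to C7, which bears one hydrogen and the methylene carbon. O9 stands outside the ring, singly bonded to N2, and carries the formal negative charge. C8 is a carbonyl carbon: besides its doubly bonded oxygen it has one ring bond to N2 and one to the quaternary carbon. At the saddle point the reacting atoms C8, O9 and N2 form a three-membered ring, and C7 lies outside it. The product is a cyclic oxime ester with a six-membered ring: the new C8-O9 bond places O9 in the ring between N2 and C8, C8 now bears O9 in place of N2, and N2 and O9 carry no formal charge. On geometries from B3LYP-D3(BJ)/def2-SVP throughout: electronic energies in the gas phase, with barriers from the minimum at the reactant end of the path. This step's barrier reads 72.5 kcal/mol at M06-2X/def2-TZVP and 71.8 kcal/mol at ωB97M-V/def2-TZVP, a move by -0.7 kcal/mol. Eight of ten of the 145 steps of its class computed alike show a move between -3.2 kcal/mol and +0.1 kcal/mol, with a median of -2.1 kcal/mol: this step lies inside that span. A median move of -2.1 kcal/mol is less than the scatter around it: the allowance counts for more than the median; what carries over to a next step computed alike is the barrier at M06-2X/def2-TZVP plus the class's median, with an allowance of 2.2 kcal/mol, as an estimate of the barrier at ωB97M-V/def2-TZVP: eight of ten or more of the counted steps lay inside. Left as it stands, this step's 72.5 kcal/mol at M06-2X/def2-TZVP lies 0.7 kcal/mol from its barrier at ωB97M-V/def2-TZVP; the sum with the median, 70.4 kcal/mol, is 1.4 kcal/mol off, within the allowance; on this step the median added makes the miss larger, not smaller. This step belongs to the 145 steps counted.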